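`C[C@@H:2]1[CH2:5][C:3](CC#N)=[N:6]1>>C/[CH:2]=[N:6]\[C:3](CC#N)=[CH2:5]`

`C[Si](C)(C)C[C:3]1=[N:6][C@H:2](C)[CH2:5]1>>C[Si](C)(C)C[C:3](=[CH2:5])/[N:6]=[CH:2]\C`

One class holds both reactions shown: taken from left to right as drawn, either one is a four-electron ring opening of a 1-azetine.

The cyanomethyl member and the (trimethylsilyl)methyl member share one frame: the left-hand side of each is a four-membered ring of three carbons and one nitrogen. Its atoms stand in the sequence C2, C5, C3, N6, and N6 closes back onto C2; C2 carries a methyl group, C5 is a methylene carbon, and C3 and N6 are joined by a double bond. The right-hand side of each is an open chain, with C5 as a terminal methylene carbon and with N6 between C3 and C2. The bond changes are the same in both reactions. C5-C2 breaks, and with it the ring is gone. C5-C3 rises to a double bond. N6-C2 rises to a double bond. C3-N6 drops to a single bond. One group differs between the members: a cyanomethyl group in the one, a (trimethylsilyl)methyl group in the other. On the left-hand side this group stands on the ring atom C3, and on the right-hand side it stands on the chain atom C3. On either side, then, it sits directly on an atom whose bonds change, and it is two bonds from both C5 and N6.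

Right-hand side less left-hand side, taken between the reactant and the product, each at its lowest located minimum: that is either member's reaction energy; which member has the lower, that is the more negative, reaction energy is said only for differences above 1.0 kcal/mol; reactants and products keep the structures optimised at B3LYP-D3(BJ)/def2-SVP, at whichever level their energy is computed; the four reaction energies are electronic energies, computed for the gas phase.

The reaction energies at B3LYP-D3(BJ)/def2-SVP are -5.9 kcal/mol (the cyanomethyl member) and -3.3 kcal/mol (the (trimethylsilyl)methyl member); the cyanomethyl member's reaction energy is the lower of the two, by 2.6 kcal/mol.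

Taken at ωB97M-V/def2-TZVP, the reaction energy is -1.9 kcal/mol in the cyanomethyl member's case and 0.9 kcal/mol in the (trimethylsilyl)methyl member's: the cyanomethyl member is lower in reaction energy by 2.8 kcal/mol.

Subtracting the cyanomethyl member's reaction energy from the (trimethylsilyl)methyl member's gives the energy of a formal exchange: the (trimethylsilyl)methyl member's reaction forwards, the cyanomethyl member's backwards.

The cyanomethyl member's reaction energy shifts by +4.0 kcal/mol between B3LYP-D3(BJ)/def2-SVP and ωB97M-V/def2-TZVP; the (trimethylsilyl)methyl member's shifts by +4.2 kcal/mol; with its sign, the difference is +2.6 kcal/mol before and +2.8 kcal/mol after the change, 0.2 kcal/mol apart.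

For this class the count runs over 399 pairs, which draw on 336 reactions: 0.8 kcal/mol is the median size of a difference's change, 5.2 kcal/mol that of a reaction energy's shift; in eight pairs out of ten the change is 1.6 kcal/mol or less; ranking is possible at B3LYP-D3(BJ)/def2-SVP for 308 pairs: at ωB97M-V/def2-TZVP the ranking comes out the same in 261, opposite in none, too close to call in 47; this pair was itself counted.

Given a further pair from this class, the difference at B3LYP-D3(BJ)/def2-SVP serves as the estimate at ωB97M-V/def2-TZVP, to within 1.6 kcal/mol eight times out of ten; in 261 of the 308 ranked pairs the lower member stays the same; the 0.8 kcal/mol of a difference compares with 5.2 kcal/mol for a reaction energy on its own: at least double; whether either level is right in itself, these counts do not say.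

Held against that rule, this pair's difference changes by 0.2 kcal/mol, within the rule's 1.6 kcal/mol; at B3LYP-D3(BJ)/def2-SVP as at ωB97M-V/def2-TZVP, the lower reaction energy belongs to the cyanomethyl member.

How often such an estimate holds was counted on some computed cases of the class; for further cases it may hold less often.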